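How high is the barrier in this amide? I turn to the drawing. `[CH2:7]1[N:4]([C:2](=[O:1])[CH:3](CC)[CH2:6]C)[CH2:5]c2cc(cc(c2OC1)OC)-c1c(OC)cccc1` energies and structures rest on a neural network potential, OrbMol v2. I read the atoms one by one. O1 is the carbonyl oxygen on C2. C2 holds C3 on one side and N4 on the other. The motion is a rotation about the bond from carbon to nitrogen of a tertiary amide. C3 carries a hydrogen and two ethyl groups, and C6 belongs to one of those ethyl groups. N4 sits in a seven-membered ring, and its ring neighbours are C5 and C7. C5 is a methylene joined to a fused benzene ring. C7 is a methylene joined to a second methylene, and that one leads through an ether oxygen to the same benzene ring. That benzene ring also carries a methoxy group and a methoxyphenyl group. The acyl side and the ring side both flank the axis, and the drawing gives me no shape.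

I ask myself four things. Which ring carbon faces O1 at each end? Does C2-N4 stretch on the way up? Does N4 keep its geometry at the transition state? Does the group on C3 sit still?

I take the ring carbons first. At the start C7 stands on the side of O1, and at the end C5 does. The torsion O1-C2-N4-C7 passes from about 20° through 75° in the transition state to about -170°. At the saddle point the torsion O1-C2-N4-C5 comes to -50°; it is about 175° at the start and about -5° at the end. At the saddle point C7 and C5 straddle the carbonyl plane and lean toward O1.

Now I look at the axis and its two ends. C2-N4 goes from 1.37 Å through 1.44 Å in the transition state to 1.37 Å. At the start the angle sum at N4 is 357°, at the transition state about 335°, at the end 358°. C2-C3 runs from 1.52 Å through 1.52 Å at the transition state to 1.53 Å.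

Then I look at the acyl side. The group joined through C3-C2 turns as well. The dihedral angle C6-C3-C2-O1 goes from about 50° through 2° in the transition structure to about -120°.

I check where the numbers stand. OrbMol v2 stands in for ωB97M-V in def2-TZVPD. I turn to the energies. The measure is gas-phase electronic energy, from the starting minimum. The turn costs a climb of 19.2 kcal/mol to the saddle point. One starting conformer stands behind the barrier. The end lies 4.9 kcal/mol above the start, and that leaves a barrier of 14.3 kcal/mol for the way back. Just one of the two paths over the top was computed.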